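What could the forecaster see, and what could it not see? It saw the open chain `C=N[C:2](=[CH2:4])[CH:7](N)[NH:5]C` and the ring compound `C=N[C:2]1([NH:5]C)[CH2:4][CH:7]1N`, and it was told which bonds change. It saw no energy, no distance and no geometry of the saddle point.

The drawn structures say this much. C7 bears a primary amino group and the methylamino nitrogen N5. C2 bears the imine nitrogen and the methylene carbon C4. On the way to the product C7-N5 breaks, N5-C2 forms and C7-C4 forms, and a three-membered carbon ring of C2, C4 and C7 results. C2-C4 drops to a single bond. The reacting atoms C2, C4, C7 and N5 make up a ring of four atoms at the transition state.

How did the reasoning go from there? The forecaster reasoned that the lone pair of the primary amino group would steady C7 while the methylamino group departs. It thought that this help would keep the barrier from being greater still. The forecaster argued that the cost would come from the lost conjugation of the open chain, from the building of a small ring and from the many nuclear motions to be coordinated in one transition state. A high barrier was therefore expected, and the reaction was expected to cost energy overall. The forecaster inferred that the transition state should lie late, since the product would be the poorer species in energy. The forecaster concluded that C7-C4 should already be fairly short at the saddle point. It reasoned that C7-N5 would be stretched beyond a normal single bond there, yet would be still in contact.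

What has to be known before anything else? Whether the stationary point is a proper saddle point, and what moves in it. The optimised structure has a single imaginary frequency of 454i cm-1. Within that mode, of the stretching of the three forming and breaking bonds in the imaginary mode, N5-C2 makes up 72%, and of the stretching of the three forming and breaking bonds in the imaginary mode, C7-C4 makes up 4%. As to the course of the reaction, the path runs in one stage.

How long is the carbon-carbon contact that closes the ring? The saddle point shows C7-C4 measuring 2.41 Å at the transition state, against C7-C4 measuring 1.51 Å at the product end of the path. The blind forecast of 2.10 Å for C7-C4 at the transition state was 0.31 Å too short.

And the bond that has to go? In the calculation it starts with C7-N5 measuring 1.47 Å at the reactant end of the path and reaches C7-N5 measuring 2.15 Å at the transition state. On this distance, the forecast of 2.05 Å for C7-N5 was 0.10 Å too short, which counts as a hit. For the nitrogen's new attachment the computed geometry has N5-C2 measuring 1.69 Å.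

Distances alone do not say how much bonding is there, and a measure of bonding needs a definition: charges are IAO charges and bond orders are Wiberg bond orders in the IAO basis, at B3LYP-D3(BJ)/def2-SVP. By that measure the saddle point carries a C7-N5 bond order of 0.29 at the transition state and a C7-C4 bond order of 0.10. Expressed as progress, C7-N5 stands at 71% of its change in bond order, N5-C2 stands at 57% of its change in bond order and C7-C4 stands at 10% of its change in bond order. Concerning the sequence, along the path C7-N5 changes before C7-C4, and along the path C7-C4 lags behind N5-C2.

Where does the electron density go meanwhile? The methylene carbon is the atom to ask about: the analysis finds C4 with a charge of -0.34 e at the reactant end of the path and C4 with a charge of -0.58 e at the transition state.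

Where on the path, then, does the saddle point stand? On average the three forming and breaking bonds stand at 46% of their change in bond order. The blind forecast that the transition state would be late does not hold: this is a central transition state.

What remains is the height, and an energy means nothing until its convention is fixed: the level is M06-2X/def2-TZVP//B3LYP-D3(BJ)/def2-SVP in the gas phase and the energies are given in electronic energy, unless something else is named; a barrier is counted from the minimum at the reactant end of the path. Between the two ends the calculation yields a reaction energy in electronic energy between the minima at the two ends of the path at M06-2X/def2-TZVP//B3LYP-D3(BJ)/def2-SVP in the gas phase that comes to 6.5 kcal/mol. For the climb to the saddle point it arrives at a barrier in electronic energy above the minimum at the reactant end of the path at M06-2X/def2-TZVP//B3LYP-D3(BJ)/def2-SVP in the gas phase that comes to 73.7 kcal/mol. Set against that value, the blind forecast of 55.0 kcal/mol for the barrier in electronic energy above the minimum at the reactant end of the path at M06-2X/def2-TZVP//B3LYP-D3(BJ)/def2-SVP in the gas phase was 18.7 kcal/mol too low.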